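Start with the ring of atoms in which the bonds change, and read it from the drawing: `Br[c:4]1[cH:1][cH:9]o[cH:2]1.O=C1C=CC(=O)[CH:5]=[C:6]1Cl>>O=C1C=CC(=O)[C@@H:5]2[C@H:2]3O[C@H:9]([CH:1]=[C:4]3Br)[C@:6]12Cl`. At the saddle point the reacting atoms form a ring of six atoms: C9, C1, C4 and C2 from `Br[c:4]1[cH:1][cH:9]o[cH:2]1`, then C5 and C6 from `O=C1C=CC(=O)[C:6](Cl)=[CH:5]1`. The shape there is endo: the rest of the ring that holds C6 and C5 points towards C1 and C4. As drawn, from left to right, this step is a Diels-Alder reaction.

Two bonds form, C9-C6 and C2-C5. C6 carries the chlorine and C4 carries the bromine. C6-C5 drops to a single bond, and so do C9-C1 and C4-C2, while C1-C4 rises to a double bond. The product holds a new six-membered carbon ring, and the oxygen that joined C2 and C9 in the starting material now bridges that ring.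

As a synthetic chemist I read a computed barrier as a barrier at some level, and I want to see how much the level matters for this one saddle point. How far does the barrier shift when the basis set changes? How far when the method changes as well? How high is it at each level? And what does each level make of the energy between the two sides?

The setting, unless another is named: electronic energy, B3LYP-D3(BJ)/def2-SVP, the gas phase, with a barrier measured from the separated molecules. The saddle point and the minima on both sides were optimised at B3LYP-D3(BJ)/def2-SVP, and every other level below is a single point on those structures.

The basis set comes up for change in the first two cases. Here, in electronic energy in the gas phase, the change from B3LYP-D3(BJ)/def2-SVP to B3LYP-D3(BJ)/6-31G(d)//B3LYP-D3(BJ)/def2-SVP moves the barrier, counted from the separated molecules, by 0.6 kcal/mol: the two values count as about the same. With the second basis set, in electronic energy in the gas phase, the change from B3LYP-D3(BJ)/def2-SVP to B3LYP-D3(BJ)/def2-TZVP//B3LYP-D3(BJ)/def2-SVP raises the barrier, counted from the separated molecules, by 4.3 kcal/mol. The remaining two levels change the method too. For the third case, in electronic energy in the gas phase, the change from B3LYP-D3(BJ)/def2-SVP to B3LYP/6-31G(d)//B3LYP-D3(BJ)/def2-SVP raises the barrier, counted from the separated molecules, by 12.6 kcal/mol. For the fourth, in electronic energy in the gas phase, the change from B3LYP-D3(BJ)/def2-SVP to M06-2X/6-31G(d)//B3LYP-D3(BJ)/def2-SVP moves the barrier, counted from the separated molecules, by 0.0 kcal/mol: the two values count as about the same.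

Now the barriers themselves, in the same order, beginning at the level of the geometry. The calculation has a barrier of 13.4 kcal/mol in electronic energy above the separated molecules at B3LYP-D3(BJ)/def2-SVP in the gas phase. Next in line stands a barrier of 12.8 kcal/mol in electronic energy above the separated molecules at B3LYP-D3(BJ)/6-31G(d)//B3LYP-D3(BJ)/def2-SVP in the gas phase. The second basis set brings a barrier of 17.7 kcal/mol in electronic energy above the separated molecules at B3LYP-D3(BJ)/def2-TZVP//B3LYP-D3(BJ)/def2-SVP in the gas phase. Then comes a barrier of 26.0 kcal/mol in electronic energy above the separated molecules at B3LYP/6-31G(d)//B3LYP-D3(BJ)/def2-SVP in the gas phase. The line closes with a barrier of 13.4 kcal/mol in electronic energy above the separated molecules at M06-2X/6-31G(d)//B3LYP-D3(BJ)/def2-SVP in the gas phase.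

That leaves the two ends of the step, product against starting materials, in the same order of levels. The geometry's own level puts a reaction energy of -7.8 kcal/mol in electronic energy between the separate, relaxed molecules of the two sides at B3LYP-D3(BJ)/def2-SVP in the gas phase on the step. Beside it stands a reaction energy of -9.4 kcal/mol in electronic energy between the separate, relaxed molecules of the two sides at B3LYP-D3(BJ)/6-31G(d)//B3LYP-D3(BJ)/def2-SVP in the gas phase. The second basis set brings a reaction energy of -2.8 kcal/mol in electronic energy between the separate, relaxed molecules of the two sides at B3LYP-D3(BJ)/def2-TZVP//B3LYP-D3(BJ)/def2-SVP in the gas phase. Then comes a reaction energy of 3.0 kcal/mol in electronic energy between the separate, relaxed molecules of the two sides at B3LYP/6-31G(d)//B3LYP-D3(BJ)/def2-SVP in the gas phase. The line closes with a reaction energy of -12.7 kcal/mol in electronic energy between the separate, relaxed molecules of the two sides at M06-2X/6-31G(d)//B3LYP-D3(BJ)/def2-SVP in the gas phase. Outside that comparison, for steps of this kind the more reliable ωB97M-V/def2-TZVP puts the reaction energy about 10 kcal/mol lower than B3LYP-D3(BJ)/def2-TZVP does, which would make it about -13 kcal/mol for this step. ωB97M-V/def2-TZVP also gives this step a barrier of 16.1 kcal/mol.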